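`[CH2:9]=[CH:6][CH:7]=[CH2:2].O=C1NC(=O)[CH:3]=[CH:1]1`

The ring in which the bonds change has six atoms: C9, C6, C7 and C2 from one molecule, C3 and C1 from the other, as the reaction `[CH2:9]=[CH:6][CH:7]=[CH2:2].O=C1NC(=O)[CH:3]=[CH:1]1>>O=C1NC(=O)[C@H:3]2[CH2:2][CH:7]=[CH:6][CH2:9][C@@H:1]12` lays out. The step drawn here, read from left to right, is a Diels-Alder reaction. C9 and C2 are the two ends of the open four-carbon chain, and C1 and C3 are the doubly bonded carbons of the ring with the nitrogen between its two carbonyl groups. Two new bonds close the new ring, C9-C1 and C2-C3. C6-C7 rises to a double bond. C9-C6, C7-C2 and C1-C3 each drop to a single bond. The drawn product keeps the ring with the nitrogen and adds a six-membered ring, the two sharing C1-C3. The transition state is endo.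

How high is the barrier of this step? From which point on the path is it counted? What happens to the number when the same structures meet another level of theory, and another medium?

Here the level is ωB97M-V/def2-TZVP//B3LYP-D3(BJ)/def2-SVP in the gas phase, energies are told in electronic energy and a barrier is measured from the separated molecules, save where something else is named. In the calculation the step has a barrier of 12.2 kcal/mol at ωB97M-V/def2-TZVP//B3LYP-D3(BJ)/def2-SVP in the gas phase, in electronic energy, above the separated molecules. A second starting point lies at the reactant end of the path, where the two partners form a complex, a minimum of its own. From this minimum the path faces a barrier of 13.9 kcal/mol at ωB97M-V/def2-TZVP//B3LYP-D3(BJ)/def2-SVP in the gas phase, in electronic energy, above the complex of the two partners. How far apart do the two zeros lie at the level of the geometries? Counted from the complex of the two partners the barrier in electronic energy at B3LYP-D3(BJ)/def2-SVP in the gas phase is 3.7 kcal/mol higher than counted from the separated molecules. Keep basis-set superposition in mind: with a double-zeta basis, partners that sit close use each other's basis functions, so the complex and the saddle point both come out a few kcal/mol too low relative to the separated molecules.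

The count now returns to the separated molecules. What do other levels make of the same structures? Keeping the structures of the saddle point and of the minima on both sides as B3LYP-D3(BJ)/def2-SVP gave them, the barrier in electronic energy above the separated molecules in the gas phase is 5.9 kcal/mol at B3LYP-D3(BJ)/def2-SVP, 9.3 kcal/mol at M06-2X/6-311+G(d,p), 11.1 kcal/mol at M06-2X/def2-TZVP, 11.9 kcal/mol at ωB97X-D/6-311+G(d,p) and 12.2 kcal/mol at ωB97M-V/def2-TZVP. Taken one at a time, set against B3LYP-D3(BJ)/def2-SVP, M06-2X/6-311+G(d,p)//B3LYP-D3(BJ)/def2-SVP raises the barrier, counted from the separated molecules, by 3.4 kcal/mol; both barriers are in electronic energy in the gas phase. Next, set against B3LYP-D3(BJ)/def2-SVP, M06-2X/def2-TZVP//B3LYP-D3(BJ)/def2-SVP raises the barrier, counted from the separated molecules, by 5.2 kcal/mol; both barriers are in electronic energy in the gas phase. Lastly, set against B3LYP-D3(BJ)/def2-SVP, ωB97X-D/6-311+G(d,p)//B3LYP-D3(BJ)/def2-SVP raises the barrier, counted from the separated molecules, by 6.0 kcal/mol; both barriers are in electronic energy in the gas phase.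

The medium comes last. Does a continuum around the molecules move the barrier? For the first of two solvents, at B3LYP-D3(BJ)/def2-SVP, in electronic energy, a conductor-like polarizable continuum model of acetonitrile in place of the gas phase moves the barrier, counted from the separated molecules, by 0.5 kcal/mol: the two values count as about the same. With a second model of that solvent, at B3LYP-D3(BJ)/def2-SVP, in electronic energy, the SMD (solvation model based on density) continuum model of acetonitrile in place of the gas phase moves the barrier, counted from the separated molecules, by 0.4 kcal/mol: the two values count as about the same. The second solvent is treated by the same two models. At B3LYP-D3(BJ)/def2-SVP, in electronic energy, a conductor-like polarizable continuum model of toluene in place of the gas phase moves the barrier, counted from the separated molecules, by 0.2 kcal/mol: the two values count as about the same. Beside it, at B3LYP-D3(BJ)/def2-SVP, in electronic energy, the SMD (solvation model based on density) continuum model of toluene in place of the gas phase moves the barrier, counted from the separated molecules, by 0.2 kcal/mol: the two values count as about the same.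

The path ends at the product `O=C1NC(=O)[C@@H]2CC=CC[C@H]12`. The step has a -46.0 kcal/mol reaction energy at B3LYP-D3(BJ)/def2-SVP in the gas phase, in electronic energy, between the minima at the two ends of the path. It has a -48.5 kcal/mol reaction energy at ωB97M-V/def2-TZVP//B3LYP-D3(BJ)/def2-SVP in the gas phase, in electronic energy, between the minima at the two ends of the path.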